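`C/[N+:1]([O-:9])=[CH:2]/C1CC1.C[C:5]#[CH:4]`

At the transition state the bonds change in a ring of five atoms: N1, C2, C4, C5 and O9. Three of these atoms belong to the nitrone `C/[N+:1]([O-:9])=[CH:2]/C1CC1`, and the other two belong to propyne `C[C:5]#[CH:4]`. In the nitrone, N1 carries a formal positive charge and is bonded to a methyl group, to O9 and to C2. O9 carries the formal negative charge and is a terminal atom of the molecule. C2 is double-bonded to N1 and bears one hydrogen and a cyclopropyl group, which is attached through one carbon of its three-membered ring. In propyne, C4 is the terminal carbon of the triple bond and bears a hydrogen, while C5 is the internal carbon and bears a methyl group.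

In the one step drawn here, C2-C4 forms and O9-C5 forms, joining the carbon end of the nitrone to the terminal alkyne carbon and the oxygen end to the methyl-bearing alkyne carbon. In the same step, C2-N1 drops to a single bond and C4-C5 drops to a double bond. The formal charges on N1 and O9 are gone in the drawn product.

The product, `C[N:1]1[O:9][C:5](C)=[CH:4][C@H:2]1C1CC1`, is a neutral dihydroisoxazole, with a five-membered ring that runs N1, O9, C5, C4, C2 and back to N1. The methyl group of the nitrone stays on N1, between O9 and C2 in the ring. The cyclopropyl group stays on C2, which keeps its hydrogen and is now a stereocentre, drawn with one configuration. The methyl group of propyne stays on C5, next to O9, and C4 keeps its hydrogen as the other carbon of the ring's double bond.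

A card of this reaction's class is counted over 34 reactions that we have computed ourselves, each with a path that joins its two ends; each is, as drawn, a 1,3-dipolar cycloaddition of a nitrone to an alkyne; all of them are computed here along the path that bonds the substituted carbon of the alkyne to the oxygen end of the dipole, and vary in the group on the nitrone's carbon and in the group on the triple bond. The level is ωB97M-V/def2-TZVP//B3LYP-D3(BJ)/def2-SVP in the gas phase, the energies are electronic, and a barrier counts from the separated molecules. The card's median barrier is 10.7 kcal/mol, and eight of ten of its barriers lie between 8.3 kcal/mol and 14.9 kcal/mol. As an estimate for a member left out, the median of the others has a mean absolute error of 1.8 kcal/mol; for 65% of the members it lies within two kcal/mol. For this reaction the estimate, the median of the other members, is 10.7 kcal/mol. The calculation gives a barrier of 13.9 kcal/mol. Against the card's middle eight tenths this barrier lies inside the span. At 3.2 kcal/mol too low, the estimate's miss is larger than the card's mean error of 1.8 kcal/mol. At the saddle point, C2-C4 measures 2.05 Å to 2.23 Å in eight of ten of the card's reactions, 2.17 Å by the card's estimate and 2.17 Å in the calculation; O9-C5 measures 2.03 Å to 2.27 Å in eight of ten of the card's reactions, 2.11 Å by the card's estimate and 2.16 Å in the calculation. Judged by how far the bond changes have come, the transition state is early.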